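The bonds to make and break come straight from the drawing, `C[C:2](C)(c1ccc([N+](=O)[O-])cc1)[C:3](=[O:8])[N-:6][Cl:5]>>C[C:2](C)(c1ccc([N+](=O)[O-])cc1)[N:6]=[C:3]=[O:8].[Cl-:5]`: C2-N6 forms, and C2-C3 and N6-Cl5 break. As drawn, from left to right, this step is a Hofmann rearrangement of an N-haloamide anion to an isocyanate and a halide ion. Now meet the neighbours. C2 is a quaternary carbon that carries two methyl groups and a ring bearing a nitro group. C3 is the carbonyl carbon, double-bonded to O8 and single-bonded to N6. N6 holds the formal negative charge and also Cl5. Across the step C3-N6 rises to a double bond, and the chain C2, N6, C3, O8 is what you end with.

That leaves you with some open questions. Does C2 shift to N6 while Cl5 is still attached? Does Cl5 go off on its own? And what does the saddle point look like?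

Take the two bonds that must break: the reactant has a C2-C3 distance of 1.57 Å at the reactant end of the path and an N6-Cl5 distance of 1.81 Å. Now go to the saddle point, where you find lengths of 2.24 Å for C2-N6 and 1.83 Å for C2-C3 and 2.36 Å for N6-Cl5 at the transition state. The new bond finishes with a C2-N6 distance of 1.45 Å at the product end of the path.

You need a yardstick for progress: charges are IAO charges and bond orders are Wiberg bond orders in the IAO basis. How far has each bond come? N6-Cl5 has covered 60% of the way to its product bond order at the transition state, and C2-C3 has covered 44% of the way to its product bond order. C2-N6 has covered 19% of the way to its product bond order. What about the sequence along the path? Along the path N6-Cl5 changes before C2-N6, and along the path C2-C3 changes before C2-N6. And where does the saddle point lie? On average the three forming and breaking bonds stand at 41% of their change in bond order at the transition state, and this is a central transition state. The path runs in one stage.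

Which atom takes up the negative charge? The calculation places a charge of -0.14 e on Cl5 at the reactant end of the path, then a charge of -0.65 e on Cl5 at the transition state. Beside it stand a charge of -0.53 e on N6 at the reactant end of the path, then a charge of -0.35 e on N6 at the transition state.

How high is the climb? The setting, unless another is named: electronic energy with zero-point energy, B3LYP-D3(BJ)/ma-def2-SVP (with p functions on hydrogen), a conductor-like polarizable continuum model of water, with a barrier measured from the reactant at its lowest located minimum; the geometries were optimised in that medium too. The calculation gives a 12.0 kcal/mol barrier in electronic energy with zero-point energy above the reactant at its lowest located minimum at B3LYP-D3(BJ)/ma-def2-SVP (with p functions on hydrogen) in a conductor-like polarizable continuum model of water. And where does the step end? It ends with a -46.9 kcal/mol reaction energy in electronic energy with zero-point energy between the separate, relaxed molecules of the two sides at B3LYP-D3(BJ)/ma-def2-SVP (with p functions on hydrogen) in a conductor-like polarizable continuum model of water. For steps of this kind the more reliable ωB97M-V/def2-TZVP puts the barrier about 7 kcal/mol higher than B3LYP-D3(BJ)/ma-def2-SVP does. On the same geometries ωB97M-V/def2-TZVP puts this step's reaction energy about 8 kcal/mol higher than B3LYP-D3(BJ)/ma-def2-SVP does, which would make it about -39 kcal/mol with zero-point energy.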